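`CC(C)(C)[CH:9]=[N+:8]=[N-:5].N#C[C:7]#[C:2]C#N`

Two bonds have to be made: C9-C7 forms and N5-C2 forms. No bond of the drawn structures breaks outright. The starting materials are `CC(C)(C)[CH:9]=[N+:8]=[N-:5]` and `N#C[C:7]#[C:2]C#N`. In the former, C9 carries one hydrogen and a tert-butyl group and is doubly bonded to N8, which bears a formal positive charge; the terminal N5 bears the formal negative charge. In the latter, C7 and C2 are joined by a triple bond, and each of them carries a cyano group. The product is `CC(C)(C)[C@H:9]1[N:8]=[N:5][C:2](C#N)=[C:7]1C#N`. C9 and N5 are the two ends of a chain of three atoms, and C7 and C2 are neighbours, so joining end to end closes a ring of five atoms. Within that ring, as drawn, C9-N8 drops to a single bond, the triple bond between C7 and C2 becomes a double bond, and C9 becomes a stereocentre with four different neighbours.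

The drawn structures leave several things open. Do the two new bonds change in one stage or in separate ones? Which of them changes earlier along the path? Where on the path does the transition state lie, and how high is it?

To follow the bonds a measure is needed: the bond orders are of Wiberg's kind, in the IAO basis. For the energies, barriers are counted from the complex of the two partners; unless something else is named they are given in electronic energy, in the gas phase, at B3LYP-D3(BJ)/def2-SVP.

The place to start is the reactant end of the path, where the two contacts between the partners are the thing to look at. In the calculation, 1% into the stretch of the path in which the bonds change, the electronic energy at B3LYP-D3(BJ)/def2-SVP in the gas phase stands at 4.2 kcal/mol above the complex of the two partners; C9-C7 is 2.69 Å long (bond order 0.08), N5-C2 is 2.70 Å long (0.06).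

Next comes the top of the profile. As to its position, the transition state lies at 35% of the stretch of the path in which the bonds change. Its height is computed as a barrier in electronic energy above the complex of the two partners at B3LYP-D3(BJ)/def2-SVP in the gas phase that comes to 9.0 kcal/mol. Single-point energies on the same geometries yield a barrier in electronic energy above the complex of the two partners at ωB97M-V/def2-TZVP//B3LYP-D3(BJ)/def2-SVP in the gas phase that comes to 8.9 kcal/mol.

Beyond the top, the question of sequence can be taken up. On the number of stages, along the path the bonds change in one stage. As for the sequence of the two new bonds, along the path C9-C7 changes before N5-C2.

What remains is the product end, where the same two contacts are to be read again, now as members of the ring. There, 98% into the stretch of the path in which the bonds change, the electronic energy at B3LYP-D3(BJ)/def2-SVP in the gas phase stands at 35.9 kcal/mol below the complex of the two partners; C9-C7 is 1.56 Å long (bond order 0.96), N5-C2 is 1.54 Å long (0.98).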